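Start with what the drawing shows. `O[CH:7]1[O:9][NH:5][CH2:8]1` is a ring of four atoms as drawn: C7, O9, N5 and C8. C7 carries a hydroxyl group and a hydrogen and is joined to O9 on one side and to C8 on the other. C8 is a methylene carbon. N5 carries one hydrogen and is bonded to O9.

What has to happen to reach `[O:9]=[CH:7]O` and `[CH2:8]=[NH:5]`? C7-C8 breaks, and N5-O9 breaks. C7-O9 rises to a double bond, and C8-N5 rises to a double bond. One molecule becomes two. At the saddle point the reacting atoms form a ring of four atoms.

What must be fixed before any energy is worth quoting? The conventions come next: the level is B3LYP-D3(BJ)/def2-SVP in the gas phase and the energies are given in electronic energy, unless something else is named; a barrier is counted from the minimum at the reactant end of the path. The saddle point and the minima on both sides were optimised there, and every other level is a single point on those geometries.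

How high is the climb where the geometries were found? The answer for this ring opening is a barrier in electronic energy above the minimum at the reactant end of the path at B3LYP-D3(BJ)/def2-SVP in the gas phase that comes to 40.6 kcal/mol. And where does the path end? The products' side lies at a reaction energy of -45.2 kcal/mol in electronic energy between the minima at the two ends of the path at B3LYP-D3(BJ)/def2-SVP in the gas phase.

A sceptic now asks how the number depends on the level named beside it. Take away the dispersion term and keep everything else: the single points yield a barrier in electronic energy above the minimum at the reactant end of the path at B3LYP/def2-SVP//B3LYP-D3(BJ)/def2-SVP in the gas phase that comes to 40.8 kcal/mol. Set against the geometry's own level, in electronic energy in the gas phase, the change from B3LYP-D3(BJ)/def2-SVP to B3LYP/def2-SVP//B3LYP-D3(BJ)/def2-SVP moves the barrier, counted from the minimum at the reactant end of the path, by 0.2 kcal/mol, which counts as about the same. The same single points put the two ends apart by a reaction energy of -46.4 kcal/mol in electronic energy between the minima at the two ends of the path at B3LYP/def2-SVP//B3LYP-D3(BJ)/def2-SVP in the gas phase.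

What does the remaining level say of this one saddle point? Its single points lead to a barrier in electronic energy above the minimum at the reactant end of the path at M06-2X/def2-TZVP//B3LYP-D3(BJ)/def2-SVP in the gas phase that comes to 49.4 kcal/mol. The ends of the path are then separated by a reaction energy of -40.3 kcal/mol in electronic energy between the minima at the two ends of the path at M06-2X/def2-TZVP//B3LYP-D3(BJ)/def2-SVP in the gas phase. As for the difference, in electronic energy in the gas phase, the change from B3LYP-D3(BJ)/def2-SVP to M06-2X/def2-TZVP//B3LYP-D3(BJ)/def2-SVP raises the barrier, counted from the minimum at the reactant end of the path, by 8.8 kcal/mol.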